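Read the two partners as drawn. In `N#C[C:9]#[N+:1][O-:7]` the carbon C9 carries a cyano group and is triply bonded to N1, which bears a formal positive charge and holds the negatively charged oxygen O7. In `CO/[CH:3]=[CH:2]\C` the double bond C2-C3 has a methyl group on C2 and a methoxy group on C3, the two groups lying on the same side of the double bond. The product `CO[C@H:3]1[O:7][N:1]=[C:9](C#N)[C@H:2]1C` is a five-membered ring in which the methyl-bearing carbon is attached to C9 and the methoxy-bearing carbon to O7.

Two bonds form: C9-C2 is a new bond and O7-C3 is a new bond. C9-N1 drops to a double bond, and C2-C3 drops to a single bond. At the saddle point the reacting atoms form a ring of five atoms. The saddle point and the minima on both sides were optimised at B3LYP-D3(BJ)/def2-SVP in the gas phase; every other level named below is a single point on those structures.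

What is open for a chemist who wants to quote a barrier? How high is the climb from the two free molecules to this saddle point? What does each of the other levels make of it? How much energy does the ring closure set free?

A word on conventions comes before any number: energies are given in electronic energy at B3LYP-D3(BJ)/def2-SVP in the gas phase, unless something else is named, and a barrier is counted from the separated molecules. For the climb to the saddle point the calculation finds that, keeping the structures of the saddle point and of the minima on both sides as B3LYP-D3(BJ)/def2-SVP gave them, the barrier in electronic energy above the separated molecules in the gas phase is 4.2 kcal/mol at B3LYP-D3(BJ)/def2-SVP, 1.9 kcal/mol at B3LYP-D3(BJ)/6-31G(d), 6.4 kcal/mol at PBE0-D3(BJ)/def2-TZVP, 8.7 kcal/mol at ωB97M-V/def2-TZVP and 8.2 kcal/mol at ωB97X-D/6-311+G(d,p).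

Now the energy of the whole step. The geometry's own level gives a -47.9 kcal/mol reaction energy in electronic energy between the separate, relaxed molecules of the two sides at B3LYP-D3(BJ)/def2-SVP in the gas phase. With the other basis set one obtains a -52.5 kcal/mol reaction energy in electronic energy between the separate, relaxed molecules of the two sides at B3LYP-D3(BJ)/6-31G(d)//B3LYP-D3(BJ)/def2-SVP in the gas phase. Next comes a -52.7 kcal/mol reaction energy in electronic energy between the separate, relaxed molecules of the two sides at PBE0-D3(BJ)/def2-TZVP//B3LYP-D3(BJ)/def2-SVP in the gas phase. Then there is a -58.6 kcal/mol reaction energy in electronic energy between the separate, relaxed molecules of the two sides at ωB97M-V/def2-TZVP//B3LYP-D3(BJ)/def2-SVP in the gas phase. The remaining level yields a -54.5 kcal/mol reaction energy in electronic energy between the separate, relaxed molecules of the two sides at ωB97X-D/6-311+G(d,p)//B3LYP-D3(BJ)/def2-SVP in the gas phase.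

Finally the shifts of the barrier, in the same order of levels. Set against B3LYP-D3(BJ)/def2-SVP, B3LYP-D3(BJ)/6-31G(d)//B3LYP-D3(BJ)/def2-SVP lowers the barrier, counted from the separated molecules, by 2.3 kcal/mol, both in electronic energy in the gas phase. Set against B3LYP-D3(BJ)/def2-SVP, PBE0-D3(BJ)/def2-TZVP//B3LYP-D3(BJ)/def2-SVP raises the barrier, counted from the separated molecules, by 2.2 kcal/mol, both in electronic energy in the gas phase. Set against B3LYP-D3(BJ)/def2-SVP, ωB97M-V/def2-TZVP//B3LYP-D3(BJ)/def2-SVP raises the barrier, counted from the separated molecules, by 4.5 kcal/mol, both in electronic energy in the gas phase. Set against B3LYP-D3(BJ)/def2-SVP, ωB97X-D/6-311+G(d,p)//B3LYP-D3(BJ)/def2-SVP raises the barrier, counted from the separated molecules, by 4.0 kcal/mol, both in electronic energy in the gas phase.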